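Bonds to make and bonds to break, named by their labels: that is your task with this reaction, `COC(OC)/[CH:8]=[CH:3]/[CH:1]=[CH:7]\[CH:6]=[C:9]=O>>COC(OC)[C@@H:8]1[CH:3]=[CH:1][CH:7]=[CH:6][C:9]1=O`. The step drawn here, read from left to right, is a six-electron ring closure of a dienylketene to a cyclohexa-2,4-dienone.

Start on the left side and read along the chain. What do you have there? An open chain of six carbons, in the order C8, C3, C1, C7, C6, C9. C8 is double-bonded to C3, C3 is single-bonded to C1, C1 is double-bonded to C7, C7 is single-bonded to C6, and C6 is double-bonded to C9. C9 carries a double bond to oxygen as well, and this pair of double bonds on C9 is the ketene unit. That makes three carbon-carbon double bonds in the chain, plus the carbon-oxygen double bond.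

And the right side? The same six carbons now stand in one six-membered ring, and C9 is a ring ketone. The ring holds two carbon-carbon double bonds, one between C3 and C1 and one between C7 and C6.

Which bond is new? C9-C8 forms, joining the two ends of the chain, and it is the one bond that forms. Which bonds break? None does outright: each remaining change is a change of order. Walk round the ring from C9. C9-C6 drops to a single bond. C6-C7 rises to a double bond. C7-C1 drops to a single bond. C1-C3 rises to a double bond. C3-C8 drops to a single bond. The carbon-oxygen double bond on C9 stands on both sides as drawn.

What does the step carry at its reacting atoms? C3, C1, C7 and C6 each bear one hydrogen and nothing else beyond the chain. C9 bears its oxygen and no hydrogen. C8 bears one hydrogen and the dimethoxymethyl group, a carbon with two methoxy groups and a hydrogen of its own, and that carbon stands directly next to C8. As drawn, the double bond between C8 and C3 is trans, and the double bond between C1 and C7 is cis, with C3 and C6 on the same side of it. In the ring ketone, C8 has four different neighbours: its hydrogen, the dimethoxymethyl group, C3 and C9. It is drawn there as a stereocentre.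

Counted from the minimum at the reactant end of the path, the energies are electronic, at B3LYP-D3(BJ)/def2-SVP in the gas phase; how far a bond has come is measured by the share made of its change in Wiberg bond order from end to end of the path. The step has a barrier of 5.7 kcal/mol and a reaction energy of -25.8 kcal/mol. The saddle point has C9-C8 at 2.22 Å (bond order 0.27). The 94 steps of its class, computed alike, have a median of 28% for how far the forming bond has come at the saddle point, and eight of ten lie between 25% and 29%; here it is 27%: this step lies inside that span. Of these steps the half with a reaction energy of -28.2 kcal/mol or under has its saddle points at a median of 27%, the other half at 28%: in this class the two halves do not part clearly; this step is of the less downhill half. From class to class: of the 87 classes computed alike, the third whose median reaction energies are the most downhill (-107.9 kcal/mol to -31.5 kcal/mol) has its classes' saddle points at a median of 27%, the middle third 39%, the third at the uphill end (-9.5 kcal/mol to +39.7 kcal/mol) 51%; this step's class, at -28.2 kcal/mol, is of the middle third; for related steps textbooks know this direction, the more downhill the earlier the saddle point, as the Hammond postulate.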